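Start with the alkyne as drawn. In `[Cl:8][C:6][Cl:5].COC(=O)OC(C)(C)[C:3]#[CH:1]>>COC(=O)OC(C)(C)[C:3]1=[CH:1][C:6]1([Cl:8])[Cl:5]` the terminal carbon C1 carries a hydrogen, and C3 carries a quaternary carbon with two methyl groups on it. That quaternary carbon also holds the methoxycarbonyloxy group, attached through an oxygen. The second member swaps this group for a 4-methoxyphenyl group, attached through a ring carbon, in the alkyne `[CH:1]#[C:3]C(C)(C)c1ccc(OC)cc1`. Both alkynes put a hydrogen on C1 and a quaternary carbon on C3. The partner in both reactions is dichlorocarbene, `[Cl:8][C:6][Cl:5]`, and its carbon C6 has to bond to both alkyne carbons. C6-C1 forms and C6-C3 forms, giving a ring in the product `COC(=O)OC(C)(C)[C:3]1=[CH:1][C:6]1([Cl:8])[Cl:5]`. The changed group sits on neither C1 nor C3. It hangs on the carbon next to C3.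

The forecaster pictured dichlorocarbene as an electrophile that would need a lower barrier on an alkyne richer in electrons. It reasoned that the 4-methoxyphenyl group would support electron deficiency at C3. It argued that the oxygen of the methoxycarbonyloxy group would drain electron density from the quaternary carbon and from C3. The forecaster expected the 4-methoxyphenyl member to have the lower barrier. The forecaster judged that one saturated carbon between group and alkyne would damp the effect.

Unless something else is named, an energy here is an electronic energy at ωB97M-V/def2-TZVP on geometries from B3LYP-D3(BJ)/def2-SVP in the gas phase and a barrier is counted from the separated molecules. The blind forecast that the 4-methoxyphenyl member would have the lower barrier holds: the barrier in electronic energy above the separated molecules at ωB97M-V/def2-TZVP//B3LYP-D3(BJ)/def2-SVP in the gas phase for the 4-methoxyphenyl member, 1.7 kcal/mol, is lower than that for the methoxycarbonyloxy member, 3.0 kcal/mol. Now the size of the gap. The blind forecast of 1.5 kcal/mol for the gap by which the 4-methoxyphenyl member would lie below the other, both barriers taken in electronic energy above the separated molecules at ωB97M-V/def2-TZVP//B3LYP-D3(BJ)/def2-SVP in the gas phase, came out 0.2 kcal/mol too large, which counts as a hit. As a single figure for the pair, the barrier in electronic energy above the separated molecules at ωB97M-V/def2-TZVP//B3LYP-D3(BJ)/def2-SVP in the gas phase of the 4-methoxyphenyl member lies 1.3 kcal/mol below that of the methoxycarbonyloxy member.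

Next come the transition states of the two members. The bond to ask about next is C6-C3, the one at the carbon beside the changed group, and then C6-C1. C6-C3 at the transition state of the methoxycarbonyloxy member, 2.18 Å, is shorter than C6-C1, 2.61 Å. C6-C3 at the transition state of the 4-methoxyphenyl member, 2.18 Å, is shorter than C6-C1, 2.61 Å.

To judge how far the two new bonds have come, a scale is needed. The bond orders are of Wiberg's kind, in the IAO basis, at B3LYP-D3(BJ)/def2-SVP. The two members are about the same in the C6-C1 distance, the C6-C3 distance, the mean share of their change in bond order that the two forming bonds have made and the synchronicity, all at the transition state. As for the place on the path, the transition state is early in both members.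

At the end of the step, the reaction energy in electronic energy between the separate, relaxed molecules of the two sides at ωB97M-V/def2-TZVP//B3LYP-D3(BJ)/def2-SVP in the gas phase for the methoxycarbonyloxy member, -69.2 kcal/mol, and that for the 4-methoxyphenyl member, -68.9 kcal/mol, are about the same. A second pair of barriers closes the comparison: the barrier in electronic energy above the separated molecules at B3LYP-D3(BJ)/def2-SVP in the gas phase for the 4-methoxyphenyl member, -3.4 kcal/mol, is lower than that for the methoxycarbonyloxy member, -1.9 kcal/mol.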